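Start with what is on the ring in `CCC[c:4]1[n:7][n:9](C2CC2)[c:3](=O)[o:5]1`. A propyl group sits on C4 and a cyclopropyl group sits on N9. C3 carries the carbonyl oxygen outside the ring, and O5 links C3 to C4. N7 stands between C4 and N9. The ring has five atoms.

The step as drawn is `CCC[c:4]1[n:7][n:9](C2CC2)[c:3](=O)[o:5]1>>CCC[C:4]#[N+:7][N-:9]C1CC1.O=[C:3]=[O:5]`. As drawn, from left to right, this step is a loss of carbon dioxide from a 1,3,4-oxadiazol-2(3H)-one to a nitrile imine. C4-O5 breaks and N9-C3 breaks, and no new bond is drawn between any two atoms. C3-O5 rises to a double bond in the carbon dioxide, and C4-N7 rises to a triple bond in the nitrile imine.

The forecaster reasoned that N9-C3 was amide-like and strengthened by the nitrogen lone pair. The forecaster judged C4-O5 to be ether-like. Stretching C4-O5 should let N7 push electron density toward C4 and let O5 gather negative charge. C4-O5 should therefore loosen first with N9-C3 still largely intact. The forecaster expected a path in two stages, with N9-C3 letting go behind the transition state. The forecaster reasoned that the ring was stabilised and that the nitrile imine was a high-energy dipole. Energy should therefore go in overall, and that should make the transition state late with both bonds stretched. The forecaster reasoned that this step would need strong heating and guessed its barrier from that.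

Now the path itself. What follows is electronic energy at B3LYP-D3(BJ)/def2-SVP in the gas phase, with each barrier counted from the minimum at the reactant end of the path, wherever nothing else is named. The bond orders are of Wiberg's kind, in the IAO basis.

Take C4-O5 and N9-C3 near the top of the climb: the point at 50% of the stretch of the path in which the bonds change has an electronic energy at B3LYP-D3(BJ)/def2-SVP in the gas phase of 53.4 kcal/mol above the minimum at the reactant end of the path, with 2.45 Å for C4-O5 (bond order 0.13), 1.65 Å for N9-C3 (0.63).

Where does the transition state lie? The transition state comes at 52% of the stretch of the path in which the bonds change. The blind forecast that the transition state would be late holds: the two breaking bonds have made 69% of their change in bond order at the transition state, on average: by that measure (under 40% early, over 60% late) it is late; where it lies on the way, in per cent of the stretch, is another measure.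

Which of the two ring bonds moves first? The blind forecast that C4-O5 would change before N9-C3 along the path holds: along the path C4-O5 changes before N9-C3. Bond by bond, C4-O5 reaches half of its change at 26% of the stretch of the path in which the bonds change, and N9-C3 reaches half of its change at 53% of that stretch. On the shape of the path, the blind forecast that the path would run in two stages does not hold: the path has a single stage.

What does the climb cost a chemist who wants this nitrile imine? For the height, the calculation gives a barrier of 59.0 kcal/mol at ωB97M-V/def2-TZVP//B3LYP-D3(BJ)/def2-SVP in the gas phase, in electronic energy, above the minimum at the reactant end of the path. The path itself comes with a barrier of 53.4 kcal/mol at B3LYP-D3(BJ)/def2-SVP in the gas phase, in electronic energy, above the minimum at the reactant end of the path. The blind forecast of 40.0 kcal/mol for the barrier in electronic energy above the minimum at the reactant end of the path at B3LYP-D3(BJ)/def2-SVP in the gas phase proved 13.4 kcal/mol too low.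

Then comes one more check on C4-O5 and N9-C3: the point at 74% of the stretch of the path in which the bonds change has an electronic energy at B3LYP-D3(BJ)/def2-SVP in the gas phase of 51.4 kcal/mol above the minimum at the reactant end of the path, with 2.78 Å for C4-O5 (bond order 0.03), 1.92 Å for N9-C3 (0.34).

From the point at 74% of that stretch the energy has 10.5 kcal/mol yet to fall to the minimum at the product end of the path. The whole step comes with a 40.9 kcal/mol reaction energy at B3LYP-D3(BJ)/def2-SVP in the gas phase, in electronic energy, between the minima at the two ends of the path.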